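The groups at the reacting atoms can be read from the reaction as drawn: `C[Si](C)(C)C[C@H:6]1[CH:4]=[CH:2][CH2:3][O:8][C:9]1=O>>C[Si](C)(C)C/[CH:6]=[CH:4]/[CH:2]=[CH2:3].O=[C:9]=[O:8]`. The step drawn here, read from left to right, is a retro-hetero-Diels-Alder loss of carbon dioxide from a 3,6-dihydro-2-pyranone to a diene.

The reactant `C[Si](C)(C)C[C@H:6]1[CH:4]=[CH:2][CH2:3][O:8][C:9]1=O` is a cyclic ester, a six-membered ring of five carbons and one oxygen. C9 is the carbonyl carbon of that ester: it bears the exocyclic carbonyl oxygen, which carries no label, and it is joined to the ring oxygen O8 and to C6. C6 is the one stereocentre of the ring as drawn. It bears one hydrogen and a trimethylsilylmethyl group, a methylene joined to a silicon that carries three methyl groups, and it stands between C9 and the alkene carbon C4. C4 and C2 each bear one hydrogen, and C4-C2 is the one carbon-carbon double bond of the ring. C3 is a methylene that links C2 to O8.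

Two bonds break in this step: C6-C9, between the ring carbon and the carbonyl carbon, and C3-O8, between the methylene and the ring oxygen. Every bond to silicon and to hydrogen stays as drawn. The ring opens at these two bonds, and O8, C9 and the carbonyl oxygen leave as carbon dioxide, `O=[C:9]=[O:8]`, in which O8-C9 rises to a double bond. The carbons C6, C4, C2 and C3 make up the diene `[CH2:3]=[CH:2]/[CH:4]=[CH:6]/C[Si](C)(C)C`: C6-C4 and C2-C3 each rise to a double bond, and C4-C2 drops to a single bond. The double bond at C6 is drawn trans, C6 bears one hydrogen and the trimethylsilylmethyl group, and C3 is a terminal methylene.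

Counted from the reactant at its lowest located minimum: electronic energies, gas phase, geometries from B3LYP-D3(BJ)/def2-SVP throughout. This step's barrier is 38.6 kcal/mol at B3LYP-D3(BJ)/def2-SVP and 43.3 kcal/mol at ωB97M-V/def2-TZVP: it moves by +4.7 kcal/mol. The class's own record, 476 steps computed alike: a median move of +5.8 kcal/mol, eight of ten from +4.9 kcal/mol to +7.3 kcal/mol: this step lies under the lower end of that span. Add the class's median to a barrier at B3LYP-D3(BJ)/def2-SVP: in eight of ten or more of these steps the sum lay within 1.5 kcal/mol of the barrier at ωB97M-V/def2-TZVP; on a next step of the class allow for as much. This step's own sum, 44.4 kcal/mol, misses its barrier at ωB97M-V/def2-TZVP by 1.1 kcal/mol: within the allowance.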